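`Clc1ccc([CH:9]=[N+:2]=[N-:8])cc1.FC(F)[C:3]#[CH:4]>>FC(F)[C:3]1=[CH:4][C@@H:9](c2ccc(Cl)cc2)[N:2]=[N:8]1`

`CC(=O)[CH:9]=[N+:2]=[N-:8].FC(F)[C:3]#[CH:4]>>CC(=O)[C@H:9]1[N:2]=[N:8][C:3](C(F)F)=[CH:4]1`

The two reactions shown share their class: either one, taken from left to right as drawn, is a 1,3-dipolar cycloaddition of a diazo compound to an alkyne.

Both reactions start from the same alkyne: C3 carries a difluoromethyl group, C4 carries a hydrogen, and the two carbons share a triple bond. Both also use the same reacting chain of the diazo compound, C9, N2 and N8, drawn with a plus charge on N2 and a minus charge on N8. The left-hand side of each reaction is two separate molecules, the diazo compound and the alkyne. The right-hand side is one molecule with a ring of five atoms: C9, N2, N8, C3 and C4.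

Two bonds are new on the right-hand side of both the 4-chlorophenyl member and the acetyl member: C9-C4 and N8-C3. No pair of bonded atoms comes apart. C9-N2 drops to a single bond, and the triple bond C4-C3 drops to a double bond. The formal charges on N2 and N8 are gone. C9 ends up as a ring carbon with four single bonds: to its hydrogen, to N2, to C4 and to its group.

That group on C9 is the one thing changed. In the 4-chlorophenyl member, a benzene ring is bonded to C9 through one of its carbons, and the chlorine stands on the opposite corner of that ring, further off. In the acetyl member, a carbonyl carbon is bonded to C9, and that carbon also bears the oxygen and a methyl group. On both sides of each reaction, the group sits directly on C9, an atom whose bonds change.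

Either member's reaction energy is a difference between the separate, relaxed molecules of the two sides: right-hand side less left-hand side; the level B3LYP-D3(BJ)/def2-SVP and electronic energy are common to the four reaction energies; a difference of 1.0 kcal/mol or less is too close to call; above that, the lower reaction energy is the more negative or less positive one; the four numbers rest on the structures optimised in the gas phase.

The 4-chlorophenyl member has a reaction energy of -52.2 kcal/mol in the gas phase, the acetyl member one of -49.7 kcal/mol: the 4-chlorophenyl member is lower in reaction energy by 2.5 kcal/mol.

For the reaction energy in a conductor-like polarizable continuum model of acetonitrile the calculation returns -53.0 kcal/mol for the 4-chlorophenyl member and -49.0 kcal/mol for the acetyl member, so that the 4-chlorophenyl member lies 4.0 kcal/mol lower.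

The acetyl member's reaction energy less the 4-chlorophenyl member's equals the energy of an exchange on paper, in which the acetyl member's reaction runs forwards and the 4-chlorophenyl member's backwards.

As the medium changes, the 4-chlorophenyl member's reaction energy shifts by -0.8 kcal/mol, the acetyl member's by +0.7 kcal/mol: the difference goes from +2.5 kcal/mol to +4.0 kcal/mol, a change of 1.5 kcal/mol.

For this class the count runs over 329 pairs, which draw on 315 reactions: 0.6 kcal/mol is the median size of a difference's change, 1.0 kcal/mol that of a reaction energy's shift; in eight pairs out of ten the change is 1.6 kcal/mol or less; a lower member is named in the gas phase in 261 pairs; in the conductor-like model of acetonitrile that member stays lower in 227, gives way in none, and the call is too close in 34; this pair is part of that count.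

If the pair is a new one of this class, take the difference in the conductor-like model of acetonitrile to be its value in the gas phase: within 1.6 kcal/mol of that value eight times out of ten; the ranking is kept in 227 of 261 ranked pairs; for a single reaction energy the median shift is 1.0 kcal/mol, above the difference's 0.6 kcal/mol yet under two times that; agreement between the two settings is counted; the accuracy of the continuum model is a separate matter.

Held against that rule, this pair's difference changes by 1.5 kcal/mol, within the rule's 1.6 kcal/mol; and the 4-chlorophenyl member keeps the lower reaction energy from the gas phase to the conductor-like model of acetonitrile.

How often such an estimate holds was counted on some computed cases of the class; for further cases it may hold less often.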